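Student: I keep seeing several numbers for the barrier of one saddle point, so how high is the barrier of this step?

Start with what is drawn: `C[N:7]=[C:2]=Nc1ccc([N+](=O)[O-])cc1.[O:1]=[CH:8][OH:4]>>C[NH:7]/[C:2](=N/c1ccc([N+](=O)[O-])cc1)[O:1][CH:8]=[O:4]`. C2 is the central carbon of the first molecule, with a nitrogen on each side. N7 carries a methyl group, and the other nitrogen carries a benzene ring with a nitro group on it. In the second molecule, C8 bears one hydrogen, O1 is doubly bonded to C8, and O4 holds H4. Two bonds form, N7-H4 and C2-O1, and O4-H4 breaks. In the drawing, N7-C2 drops to a single bond, O1-C8 drops to a single bond, and C8-O4 rises to a double bond. As drawn, from left to right, this step is an addition of a carboxylic acid to a carbodiimide over a ring of six, giving the O-acylisourea.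

How high is the saddle point on the way, in which kind of energy, and counted from where? Take the plainest answer as the base: here the level is ωB97M-V/def2-TZVP//B3LYP-D3(BJ)/def2-SVP in the gas phase, energies are told in electronic energy and a barrier is measured from the separated molecules, save where something else is named. For the bare electronic energy, the calculation gives a 9.1 kcal/mol barrier at ωB97M-V/def2-TZVP//B3LYP-D3(BJ)/def2-SVP in the gas phase, in electronic energy, above the separated molecules.

Now go through the kinds of energy one at a time. Zero-point energy is the vibrational energy that a molecule retains even in its lowest vibrational state. With that term included, the step has a 7.9 kcal/mol barrier at ωB97M-V/def2-TZVP//B3LYP-D3(BJ)/def2-SVP in the gas phase, in electronic energy with zero-point energy, above the separated molecules. Enthalpy comes next, with a 7.4 kcal/mol barrier at ωB97M-V/def2-TZVP//B3LYP-D3(BJ)/def2-SVP in the gas phase, in enthalpy, above the separated molecules. For free energy, the calculation has a 19.0 kcal/mol barrier at ωB97M-V/def2-TZVP//B3LYP-D3(BJ)/def2-SVP in the gas phase, in free energy (harmonic, 1 atm), above the separated molecules. The treatment of the low modes brings a 20.2 kcal/mol barrier at ωB97M-V/def2-TZVP//B3LYP-D3(BJ)/def2-SVP in the gas phase, in free energy (low modes after Grimme, 1 atm), above the separated molecules. The standard state comes last, and the harmonic treatment then has a 17.1 kcal/mol barrier at ωB97M-V/def2-TZVP//B3LYP-D3(BJ)/def2-SVP in the gas phase, in free energy (harmonic, 1 M), above the separated molecules. With the Grimme treatment, the same switch gives an 18.3 kcal/mol barrier at ωB97M-V/def2-TZVP//B3LYP-D3(BJ)/def2-SVP in the gas phase, in free energy (low modes after Grimme, 1 M), above the separated molecules.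

So far the zero has been the two molecules apart. The reactant end of the path offers a second zero, the minimum in which the two partners sit as a complex. From there, the calculation gives a 17.9 kcal/mol barrier at ωB97M-V/def2-TZVP//B3LYP-D3(BJ)/def2-SVP in the gas phase, in electronic energy, above the complex of the two partners. Its companion in free energy is a 16.0 kcal/mol barrier at ωB97M-V/def2-TZVP//B3LYP-D3(BJ)/def2-SVP in the gas phase, in free energy (low modes after Grimme, 1 atm), above the complex of the two partners.

How far apart do the two zeros lie? Counted from the complex of the two partners the barrier in electronic energy at B3LYP-D3(BJ)/def2-SVP in the gas phase is 12.8 kcal/mol higher than counted from the separated molecules. Keep basis-set superposition in mind: with a double-zeta basis, partners that sit close use each other's basis functions, so the complex and the saddle point both come out a few kcal/mol too low relative to the separated molecules.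

Where does the step lead? The step has a -8.6 kcal/mol reaction energy at B3LYP-D3(BJ)/def2-SVP in the gas phase, in electronic energy, between the minima at the two ends of the path. The step shows a -10.5 kcal/mol reaction energy at ωB97M-V/def2-TZVP//B3LYP-D3(BJ)/def2-SVP in the gas phase, in electronic energy, between the minima at the two ends of the path.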